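What could the forecaster see, and what could it not? It could see the structures, the level and the medium, and it could see no number of the calculation. The step, as drawn, is `CC[C@H:2]([CH2:4]C(F)F)[N+:7](C)(C)[O-:1]>>CC/[CH:2]=[CH:4]/C(F)F.C[N:7](C)[OH:1]`. On the left, N7 carries a formal positive charge and O1, bonded to it, a formal negative one. C2 bears N7 and an ethyl group; next to it, C4 bears H4 and a difluoromethyl group. H4-O1 forms, H4-C4 breaks and C2-N7 breaks, while C4-C2 rises to a double bond. As drawn, from left to right, this step is a Cope elimination.

The forecaster pictured O1 as an internal base that pulls H4 off C4 while C2-N7 breaks in the same motion. It reasoned that the two fluorines should make H4 more acidic than a plain alkyl hydrogen. The forecaster expected that the ethyl group would help the nitrogen leave. It argued that H4 and N7 would have to be eclipsed on adjacent carbons, at some torsional cost. The forecaster concluded that the barrier should lie somewhat below that of a chain with no fluorine. The forecaster reasoned that H4 should stand roughly midway in its transfer, with both of its bonds stretched. The forecaster judged that the double bond would be only partly formed, and that the transition state would therefore be central.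

All of that waits on numbers, and the first thing to ask is how the two sides of the step stand against each other. Here the level is M06-2X/def2-TZVP//B3LYP-D3(BJ)/def2-SVP in the gas phase, energies are told in enthalpy and a barrier is measured from the reactant at its lowest located minimum, save where something else is named. The calculation arrives at a 3.3 kcal/mol reaction energy at M06-2X/def2-TZVP//B3LYP-D3(BJ)/def2-SVP in the gas phase, in enthalpy, between the separate, relaxed molecules of the two sides. How high is the climb between the two sides? It comes out as an 18.0 kcal/mol barrier at M06-2X/def2-TZVP//B3LYP-D3(BJ)/def2-SVP in the gas phase, in enthalpy, above the reactant at its lowest located minimum. The blind forecast of 27.5 kcal/mol for the barrier in enthalpy above the reactant at its lowest located minimum at M06-2X/def2-TZVP//B3LYP-D3(BJ)/def2-SVP in the gas phase lies 9.5 kcal/mol over the calculated value.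

An energy says nothing about where the atoms are, so the hydrogen in transit has to be located. For the forming bond, the optimised structures give H4-O1 at 1.23 Å at the transition state and H4-O1 at 0.97 Å at the product end of the path. The blind forecast of 1.28 Å for H4-O1 at the transition state is 0.05 Å longer than the calculated value and counts as a hit. What about the bond that H4 is leaving? The optimised structures give H4-C4 at 1.10 Å at the reactant end of the path and H4-C4 at 1.37 Å at the transition state. The forecast of 1.32 Å for H4-C4 is 0.05 Å shorter than the calculated value and counts as a hit. The third bond belongs to the departing nitrogen, and there the optimised structures give C2-N7 at 1.56 Å at the reactant end of the path and C2-N7 at 2.04 Å at the transition state.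

On what common scale can three different bonds be set side by side? Bond orders are Wiberg bond orders in the IAO basis and charges are IAO charges, at B3LYP-D3(BJ)/def2-SVP. The three changing bonds show a bond order of 0.45 for H4-O1 at the transition state, a bond order of 0.43 for H4-C4 and a bond order of 0.45 for C2-N7. The bond drawn double on the right, C4-C2, shows a bond order of 1.29 for C4-C2.

Does charge travel with the hydrogen? The oxygen enters as O1 with a charge of -0.71 e at the reactant end of the path and stands as O1 with a charge of -0.49 e at the transition state. The nitrogen enters as N7 with a charge of 0.28 e at the reactant end of the path and stands as N7 with a charge of 0.12 e at the transition state. The transferring atom enters as H4 with a charge of 0.17 e at the reactant end of the path and stands as H4 with a charge of 0.25 e at the transition state.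

How far has each bond come along its own change? H4-O1 stands at 52% of its change in bond order, H4-C4 stands at 53% of its change in bond order and C2-N7 stands at 49% of its change in bond order. On average the three forming and breaking bonds stand at 51% of their change in bond order, and the optimised structure carries a synchronicity of 0.98 at the transition state. At the transition state, H4-C4 and H4-O1 are about equally far along. Now for the overall look of the saddle: the blind forecast that the transition state would be central holds: the transition state is central.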